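A: Start with what is drawn. The 2-furyl member is `COC(=O)[C:4]1=[C:10](c2ccco2)[N:6](C)[C:1](=[O:5])[C:3]1=[O:8]` and the trifluoromethyl member is `COC(=O)[C:4]1=[C:10](C(F)(F)F)[N:6](C)[C:1](=[O:5])[C:3]1=O`. Each is a ring of five atoms with a methyl group on the ring nitrogen and an ester group on a ring carbon.

B: Which atoms carry what?

A: N6 carries the methyl group and C4 carries the ester group. C1 and C3 are the two carbonyl carbons, with O5 on C1 and O8 on C3. C10 carries the group that varies, and that is the one change between the two.

B: What happens to the ring?

A: For the 2-furyl member it is drawn as `COC(=O)[C:4]1=[C:10](c2ccco2)[N:6](C)[C:1](=[O:5])[C:3]1=[O:8]>>COC(=O)[C:4](/[C:10](c1ccco1)=[N:6]/C)=[C:3]=[O:8].[C-:1]#[O+:5]`. N6-C1 and C1-C3 break, and C1 leaves with O5 as carbon monoxide. N6-C10 rises to a double bond, C4-C10 drops to a single bond, C3-C4 rises to a double bond and C1-O5 rises to a triple bond.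

B: So the varied group sits on a reacting atom?

A: Yes. C10 is bonded to N6 and C4, and both of those bonds change.

B: What would one expect from that position?

A: The forecaster reasoned that C10 would pass through electron deficiency as the nitrogen lone pair moved toward it. It expected the 2-furyl group to push electron density toward C10 and ease that shift. It expected the trifluoromethyl group to make the shift harder and leave C10 electron-poor. The forecaster concluded that the 2-furyl member would have the lower barrier. It also guessed how wide the gap would be. What follows is electronic energy at ωB97M-V/def2-TZVP on geometries from B3LYP-D3(BJ)/def2-SVP in the gas phase wherever nothing else is named, with each barrier counted from the reactant at its lowest located minimum. On the order of the two members, the blind forecast that the 2-furyl member would have the lower barrier does not hold: the barrier in electronic energy above the reactant at its lowest located minimum at ωB97M-V/def2-TZVP//B3LYP-D3(BJ)/def2-SVP in the gas phase for the trifluoromethyl member, 41.1 kcal/mol, is lower than that for the 2-furyl member, 43.5 kcal/mol. The blind forecast of 3.0 kcal/mol for the gap by which the 2-furyl member would lie below the other, both barriers taken in electronic energy above the reactant at its lowest located minimum at ωB97M-V/def2-TZVP//B3LYP-D3(BJ)/def2-SVP in the gas phase, came out 5.4 kcal/mol too large.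

B: What is the difference itself?

A: In the calculation, the barrier in electronic energy above the reactant at its lowest located minimum at ωB97M-V/def2-TZVP//B3LYP-D3(BJ)/def2-SVP in the gas phase of the 2-furyl member lies 2.4 kcal/mol above that of the trifluoromethyl member.

B: And at the geometries' own level?

A: Taken there, the barrier in electronic energy above the reactant at its lowest located minimum at B3LYP-D3(BJ)/def2-SVP in the gas phase for the trifluoromethyl member, 43.3 kcal/mol, is lower than that for the 2-furyl member, 48.8 kcal/mol.

B: Now the saddle points. N6 is bonded to C10, so the bond to ask about is N6-C1.

A: The bond orders are of Wiberg's kind, in the IAO basis, at B3LYP-D3(BJ)/def2-SVP. Across the pair, the two members are about the same in the N6-C1 distance and the mean share of their change in bond order that the two breaking bonds have made, all at the transition state.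

B: And C1-C3, the other bond that breaks?

A: In the optimised structures, C1-C3 at the transition state of the 2-furyl member, 2.25 Å, is longer than that bond at the transition state of the trifluoromethyl member, 2.16 Å.

B: How evenly do the two breaking bonds change?

A: Here the synchronicity at the transition state of the trifluoromethyl member, 0.93, is smaller than that at the transition state of the 2-furyl member, 0.99.

B: Where on the path do these saddle points stand?

A: The transition state is late in both members.

B: And where does the step end?

A: With carbon monoxide gone, the reaction energy in electronic energy between the separate, relaxed molecules of the two sides at ωB97M-V/def2-TZVP//B3LYP-D3(BJ)/def2-SVP in the gas phase for the trifluoromethyl member, 24.4 kcal/mol, is lower than that for the 2-furyl member, 29.6 kcal/mol.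

B: Does the C1-C3 distance go along with the barrier here?

A: In this pair the lower barrier in electronic energy above the reactant at its lowest located minimum at ωB97M-V/def2-TZVP//B3LYP-D3(BJ)/def2-SVP in the gas phase goes with the shorter C1-C3 distance at the transition state.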